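Student: How far does the barrier of this step differ from one level of theory to another?

Tutor: Let us begin with the drawing of the reactant, `N#C[C@H]1[C@H](Cl)[C@H:8]2[C:9](=O)[O:4][C@@H:1]1[CH:7]=[CH:5]2`. C9 is a carbonyl carbon, bonded to C8 and to the ring oxygen O4, and O4 is bonded in turn to C1. This bridge of two atoms links C8 and C1. Two further links join the same pair of atoms. One runs through C5 and C7, which share a double bond. The other runs through two saturated carbons: the one next to C8 bears the chlorine, and the one next to C1 bears the cyano group.

Now the whole step: `N#C[C@H]1[C@H](Cl)[C@H:8]2[C:9](=O)[O:4][C@@H:1]1[CH:7]=[CH:5]2>>O=[C:9]=[O:4].N#C[C@H]1[C@H](Cl)[CH:8]=[CH:5][CH:7]=[CH:1]1`. Reading across the arrow, C8-C9 and C1-O4 break. C8-C5 and C7-C1 each rise to a double bond, C5-C7 drops to a single bond, and O4-C9 rises to a double bond. What remains of the bicycle is a six-membered ring with two double bonds, still bearing the chlorine and the cyano group. The step drawn here, read from left to right, is a retro-Diels-Alder loss of carbon dioxide from the bicyclic adduct of a 2-pyrone and an alkene.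

The saddle point and the minima on both sides were optimised at B3LYP-D3(BJ)/def2-SVP, and each other level here is a single point on those geometries. That leaves three questions. What does the dispersion term do to the barrier? What does a move to PBE0-D3(BJ)/def2-TZVP do to it? And how high is the barrier at each level?

The level is B3LYP-D3(BJ)/def2-SVP in the gas phase, the energies are given in electronic energy and a barrier is counted from the reactant at its lowest located minimum, unless something else is named.

Begin with the dispersion term alone. At B3LYP-D3(BJ)/def2-SVP, in electronic energy, the D3(BJ) dispersion term moves the barrier, counted from the reactant at its lowest located minimum, by 0.4 kcal/mol: the two values count as about the same.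

Next come another functional and another basis set in one move. From B3LYP-D3(BJ)/def2-SVP to PBE0-D3(BJ)/def2-TZVP//B3LYP-D3(BJ)/def2-SVP the barrier, counted from the reactant at its lowest located minimum, rises by 3.9 kcal/mol; both barriers are in electronic energy in the gas phase.

Now the barriers themselves, level by level. The barrier in electronic energy above the reactant at its lowest located minimum in the gas phase, always with the saddle point and the minima on both sides as optimised at B3LYP-D3(BJ)/def2-SVP, comes to 33.2 kcal/mol at B3LYP-D3(BJ)/def2-SVP, 33.6 kcal/mol at B3LYP/def2-SVP and 37.1 kcal/mol at PBE0-D3(BJ)/def2-TZVP.

One question remains, and it concerns the two sides of the arrow: how do the separate products stand against the reactant? The calculation on the optimised structures arrives at a reaction energy that comes to -6.7 kcal/mol in electronic energy between the separate, relaxed molecules of the two sides at B3LYP-D3(BJ)/def2-SVP in the gas phase. Next in the same order of levels stands a reaction energy that comes to -12.4 kcal/mol in electronic energy between the separate, relaxed molecules of the two sides at B3LYP/def2-SVP//B3LYP-D3(BJ)/def2-SVP in the gas phase. The third value is a reaction energy that comes to -3.9 kcal/mol in electronic energy between the separate, relaxed molecules of the two sides at PBE0-D3(BJ)/def2-TZVP//B3LYP-D3(BJ)/def2-SVP in the gas phase.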